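`CC(C)[C:1]1=[CH:5][CH:2]=[CH:8][CH2:3][S:9]1`

The one bond that has to break is S9-C3, in `CC(C)[C:1]1=[CH:5][CH:2]=[CH:8][CH2:3][S:9]1>>CC(C)[C:1](/[CH:5]=[CH:2]\[CH:8]=[CH2:3])=[S:9]`, and the drawing asks for no new bond between atoms that are apart. We read the ring off the board: S9, C1, C5, C2, C8 and C3 make six members, C1-C5 and C8-C2 are drawn double, C3 is the saturated methylene carbon bonded to sulfur, and the isopropyl group stands on C1. With S9-C3 gone, the rest of the drawing has to rearrange. S9-C1 rises to a double bond, C2-C5 rises to a double bond and C3-C8 rises to a double bond. C5-C1 drops to a single bond and C8-C2 drops to a single bond. Sulfur ends up in a thiocarbonyl group on C1, and C3 becomes a methylene end of the chain. As drawn, from left to right, this step is a six-electron ring opening of a 2H-thiopyran, in which the bond from sulfur to the saturated ring carbon breaks, to an open-chain thiocarbonyl compound with a cis middle double bond.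

We have a saddle point for this step, and we want to ask three things of it. How high does it stand above the ring? How far does that number differ from level to level on the same structures? And where does the open chain lie against the ring? The saddle point and the minima on both sides are optimised at B3LYP-D3(BJ)/def2-SVP, in gas phase; every other level here is a single point on those geometries. Unless something else is named, barriers are counted from the reactant at its lowest located minimum and given in electronic energy, in the gas phase, at B3LYP-D3(BJ)/def2-SVP.

We start with the two levels that differ from the geometry's own in the basis set alone. With the one, going from B3LYP-D3(BJ)/def2-SVP to B3LYP-D3(BJ)/6-31G(d)//B3LYP-D3(BJ)/def2-SVP, in electronic energy in the gas phase, moves the barrier, counted from the reactant at its lowest located minimum, by 0.6 kcal/mol: the two values count as about the same. With the other, going from B3LYP-D3(BJ)/def2-SVP to B3LYP-D3(BJ)/def2-TZVP//B3LYP-D3(BJ)/def2-SVP, in electronic energy in the gas phase, moves the barrier, counted from the reactant at its lowest located minimum, by 0.2 kcal/mol: the two values count as about the same. Now we change the functional and try it with two basis sets. Here going from B3LYP-D3(BJ)/def2-SVP to M06-2X/6-311+G(d,p)//B3LYP-D3(BJ)/def2-SVP, in electronic energy in the gas phase, raises the barrier, counted from the reactant at its lowest located minimum, by 5.1 kcal/mol. On the same structures, going from B3LYP-D3(BJ)/def2-SVP to M06-2X/6-31G(d)//B3LYP-D3(BJ)/def2-SVP, in electronic energy in the gas phase, raises the barrier, counted from the reactant at its lowest located minimum, by 5.7 kcal/mol. One level remains, with a third functional. For that one, going from B3LYP-D3(BJ)/def2-SVP to ωB97X-D/def2-TZVP//B3LYP-D3(BJ)/def2-SVP, in electronic energy in the gas phase, raises the barrier, counted from the reactant at its lowest located minimum, by 6.3 kcal/mol.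

Now the barriers themselves, in that same order of levels, with the geometry's own level at the head of the list. One set of structures, the saddle point and the minima on both sides as optimised at B3LYP-D3(BJ)/def2-SVP, gives a barrier in electronic energy above the reactant at its lowest located minimum in the gas phase of 26.4 kcal/mol at B3LYP-D3(BJ)/def2-SVP, 25.8 kcal/mol at B3LYP-D3(BJ)/6-31G(d), 26.6 kcal/mol at B3LYP-D3(BJ)/def2-TZVP, 31.5 kcal/mol at M06-2X/6-311+G(d,p), 32.1 kcal/mol at M06-2X/6-31G(d) and 32.7 kcal/mol at ωB97X-D/def2-TZVP.

There remains the open chain against the ring, and we keep the same order of levels once more. The calculation gives a 15.4 kcal/mol reaction energy between the reactant and the product, each at its lowest located minimum, in electronic energy at B3LYP-D3(BJ)/def2-SVP in the gas phase, and beside it stands a 14.6 kcal/mol reaction energy between the reactant and the product, each at its lowest located minimum, in electronic energy at B3LYP-D3(BJ)/6-31G(d)//B3LYP-D3(BJ)/def2-SVP in the gas phase. Next comes a 15.4 kcal/mol reaction energy between the reactant and the product, each at its lowest located minimum, in electronic energy at B3LYP-D3(BJ)/def2-TZVP//B3LYP-D3(BJ)/def2-SVP in the gas phase, and then a 19.0 kcal/mol reaction energy between the reactant and the product, each at its lowest located minimum, in electronic energy at M06-2X/6-311+G(d,p)//B3LYP-D3(BJ)/def2-SVP in the gas phase. The list closes with a 19.5 kcal/mol reaction energy between the reactant and the product, each at its lowest located minimum, in electronic energy at M06-2X/6-31G(d)//B3LYP-D3(BJ)/def2-SVP in the gas phase and a 19.4 kcal/mol reaction energy between the reactant and the product, each at its lowest located minimum, in electronic energy at ωB97X-D/def2-TZVP//B3LYP-D3(BJ)/def2-SVP in the gas phase.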